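`CCC[C:5]#[N+:8][S-:4].C1CC1[CH:6]=[CH2:1]>>CCC[C:5]1=[N:8][S:4][C@@H:6](C2CC2)[CH2:1]1`

`CCC[C:5]#[N+:8][S-:4].CNC(=O)[CH:6]=[CH2:1]>>CCC[C:5]1=[N:8][S:4][C@@H:6](C(=O)NC)[CH2:1]1`

As drawn, from left to right, either reaction is a 1,3-dipolar cycloaddition of a nitrile sulfide to an alkene.

Same in the cyclopropyl member and the methylcarbamoyl member: the nitrile sulfide, with a propyl chain on C5, a triple bond C5-N8, a formal plus charge on N8 and a formal minus charge on S4. Same again: the bonds. C5-C1 forms and S4-C6 forms, and no bond breaks as drawn. C5-N8 is triple in the nitrile sulfide and double in the product; C1-C6 is double in the alkene and single in the product.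

C1 is the alkene's methylene end. C6 is its other end, and it carries the one group that changes. That group sits directly on a reacting atom, one that receives a new bond. In the cyclopropyl member it is a cyclopropyl group, making the alkene vinylcyclopropane. That group is a three-membered carbon ring joined through one ring carbon. In the methylcarbamoyl member it is an amide group joined through its carbonyl carbon, with a methyl group on the amide nitrogen, making the alkene an acrylamide.

Each product holds a five-membered ring. The ring runs C5, N8, S4, C6, C1 and back to C5, with the propyl chain on C5 and the changed group on C6 outside it.

Both levels are asked on one set of geometries, optimised at B3LYP-D3(BJ)/def2-SVP; both members' barriers are counted from the separated molecules; the barriers are told in electronic energy, in the gas phase; no lower barrier is named where the two lie within 1.0 kcal/mol.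

At M06-2X/def2-TZVP the barrier is 10.9 kcal/mol for the cyclopropyl member and 6.0 kcal/mol for the methylcarbamoyl member: the two lie 4.9 kcal/mol apart, and the methylcarbamoyl member has the lower barrier.

At ωB97M-V/def2-TZVP one finds a barrier of 9.7 kcal/mol for the cyclopropyl member and of 4.8 kcal/mol for the methylcarbamoyl member; the methylcarbamoyl member's is the lower by 4.9 kcal/mol.

With the change of level the cyclopropyl member's barrier moves by -1.2 kcal/mol and the methylcarbamoyl member's by -1.2 kcal/mol: taken as the methylcarbamoyl member's barrier less the cyclopropyl member's, the gap is -4.9 kcal/mol before the change and after, no move to the tenth.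

Among 1,039 counted pairs that 586 reactions of the class form, barriers move by 1.3 kcal/mol in the median, gaps by 0.3 kcal/mol, each taken without its sign; in eight of ten pairs the gap moves by 0.5 kcal/mol at most; counted over the 696 pairs whose gap is called at M06-2X/def2-TZVP: the same order at ωB97M-V/def2-TZVP in 641, the other order in none, too close to call in 55; this pair is among those counted.

Where a further pair of the class comes in, the estimate of the gap at ωB97M-V/def2-TZVP is the gap at M06-2X/def2-TZVP, to within 0.5 kcal/mol in eight cases of ten; against a gap's 0.3 kcal/mol, a barrier's own median move is 1.3 kcal/mol: twice as much or more; none of these numbers says how accurate either level is.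

This pair's gap moves by 0.0 kcal/mol, within the 0.5 kcal/mol that eight of ten keep; the pair's order holds: the methylcarbamoyl member has the lower barrier at M06-2X/def2-TZVP and at ωB97M-V/def2-TZVP.

How often such an estimate holds was counted on some computed cases of the class; for further cases it may hold less often.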